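`C=C(C)[CH:3](C)[NH2:6].N=[C:1]=[NH:8]`

The bonds to be made, C1-H3 and N8-H6, and the bonds to be broken, C3-H3 and N6-H6, have their carbon and nitrogen atoms labelled in the reaction `C=C(C)[CH:3](C)[NH2:6].N=[C:1]=[NH:8]>>[H]/[N:6]=[C:3](\C)C(=C)C.[H]/N=[CH:1]\[NH2:8]`. The steps classed with this one are steps that start from two molecules, taken from a public data set and computed anew; they share one pattern of bonds with it: a carbon-hydrogen bond forms, a hydrogen-nitrogen bond forms, a carbon-hydrogen bond breaks, a hydrogen-nitrogen bond breaks, a carbon-nitrogen single bond becomes a double bond and a carbon-nitrogen double bond becomes a single bond. In the steps of one class the same bonds change and the same ones share an atom; the members have at most 9 non-hydrogen atoms. The molecule `C=C(C)[CH:3](C)[NH2:6]` is a primary amine. Its nitrogen N6 carries H6 and a second hydrogen and is bonded to C3, and C3 carries H3, a methyl group and a carbon that bears a further methyl group and a terminal methylene. The partner `N=[C:1]=[NH:8]` is the parent carbodiimide: C1 stands between two nitrogens, N8 and an unlabelled one, with a double bond to each, and each nitrogen carries one hydrogen. At the saddle point the reacting atoms form a ring of six atoms: C3, H3, C1, N8, H6 and N6. C3-N6 rises to a double bond, and N8-C1 drops to a single bond. The products are the imine `[H]/[N:6]=[C:3](\C)C(=C)C`, whose C3 now bears the double bond to N6, the methyl group and the alkenyl carbon, with one hydrogen remaining on N6, and formamidine `[H]/N=[CH:1]\[NH2:8]`, in which C1 now bears the former H3 and N8 carries two hydrogens, the former H6 among them. Barriers from the separated molecules, in electronic energy, in the gas phase, on geometries optimised at B3LYP-D3(BJ)/def2-SVP. From B3LYP-D3(BJ)/def2-SVP to ωB97M-V/def2-TZVP this step's barrier goes from 31.4 kcal/mol to 42.0 kcal/mol: by +10.6 kcal/mol. Its class, 33 steps computed alike, has a median of +10.6 kcal/mol for that change, with eight of ten from +10.0 kcal/mol to +12.0 kcal/mol: this step lies inside that span. A next step of this class computed alike: its barrier at B3LYP-D3(BJ)/def2-SVP plus the class's median, give or take 1.4 kcal/mol, is what to expect at ωB97M-V/def2-TZVP: it held in eight of ten or more of these steps. This step's own barriers, 31.4 kcal/mol at B3LYP-D3(BJ)/def2-SVP and 42.0 kcal/mol at ωB97M-V/def2-TZVP, differ by 10.6 kcal/mol; the class's median added gives a sum of 42.0 kcal/mol, 0.0 kcal/mol away: within the allowance. This step is itself among the 33 steps counted.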